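In `[CH:5]#[N+:9][NH-:2].CC/[CH:7]=[CH:1]/C>>CC[C@H:7]1[NH:2][N:9]=[CH:5][C@@H:1]1C`, a methyl group sits on C1 and an ethyl group on C7, the two ends of a carbon-carbon double bond with these groups drawn trans. Each of the two alkene carbons also carries one hydrogen. The other reactant is a chain of three heavy atoms, neutral overall. C5 carries one hydrogen and a triple bond to N9. N9 bears a formal positive charge and no hydrogen. N2 carries one hydrogen and a formal negative charge. The ends of this chain, C5 and N2, have no carbon substituent, so the groups next to the reacting atoms are the methyl and ethyl groups of the alkene.

Two bonds form in this step: C5-C1 and N2-C7. The carbon with the methyl group is therefore joined to C5, and the carbon with the ethyl group is joined to N2. C1-C7 drops to a single bond. C5-N9, a triple bond as drawn in the reactant, stands as a double bond in the product. The product is a ring of five atoms, running C7, N2, N9, C5, C1 and back to C7. Both formal charges are absent from the drawn product. N2 keeps its hydrogen, and C5 keeps its hydrogen. C1 and C7 are drawn as stereocentres, with the methyl and ethyl groups as ring substituents. At the saddle point, the reacting atoms form a ring of five atoms. The question now is how high this saddle point lies.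

Energies are electronic, at B3LYP-D3(BJ)/def2-SVP; the barrier is counted from the complex of the two partners; each number in a solvent rests on single points at the gas-phase geometries and is set against the gas phase; 0.5 kcal/mol or less counts as about the same. For this step the calculation gives a barrier of 11.7 kcal/mol in the gas phase. For acetonitrile, the conductor-like model raises the barrier by 1.4 kcal/mol; SMD raises it by 0.8 kcal/mol. For toluene, the conductor-like model raises the barrier by 0.7 kcal/mol; SMD raises it by 0.3 kcal/mol: the second counts as about the same as in the gas phase. Of the two solvents in the conductor-like model, acetonitrile gives the higher barrier, by 0.7 kcal/mol. The charges are IAO charges. The labelled atoms are C5 and N2 at the ends of the three-atom chain, N9 between them, and C1 and C7 of the alkene; at these atoms C5-C1 and N2-C7 form, C1-C7 drops to a single bond, and C5-N9 passes from triple to double as drawn. At the transition state the labelled atoms bear 0.22 e less charge, signs aside, than at the reactant end of the path. Of every 100 steps computed alike whose labelled atoms bear over 0.10 e less charge, signs aside, at the transition state, acetonitrile in the conductor-like model lowers the barrier in 31, leaves it about the same in 35 and raises it in 34: this step is one of the 34 with the higher barrier; in SMD acetonitrile raises this step's barrier.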